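Question: for the ring closure `C[c:8]1o[cH:2][c:1](O)[c:4]1N>>C[C@@:8]12O[C@@H:2]1[C:1](O)=[C:4]2N`, how high is the barrier at each of the levels applied to the optimised structures, and by how much does it differ from level to level?

Answer. The reactant `C[c:8]1o[cH:2][c:1](O)[c:4]1N` is a five-membered ring made of one oxygen and four carbons. C8 carries a methyl group and is bonded to the ring oxygen. C2 is the other carbon on that oxygen and carries a hydrogen. C1 bears the hydroxyl group and C4 the amino group. The carbon chain of the ring runs C2, C1, C4, C8.

In the product `C[C@@:8]12O[C@@H:2]1[C:1](O)=[C:4]2N` a new bond C8-C2 forms across the ring. The oxygen, C8 and C2 then make a three-membered ring, and C8, C2, C1 and C4 make a four-membered ring joined to it along the new bond. C1-C2 drops to a single bond, C8-C4 drops to a single bond, and C1-C4 rises to a double bond. The hydroxyl and amino groups thus end up on the two carbons of the one remaining carbon-carbon double bond.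

The saddle point and the minima on both sides were optimised at B3LYP-D3(BJ)/def2-SVP; every other level is a single point on those structures. What does the climb cost, and what do the other levels make of it? As a convention, energies are given in electronic energy at B3LYP-D3(BJ)/def2-SVP in the gas phase, unless something else is named, and a barrier is counted from the minimum at the reactant end of the path.

For the closure of C8-C2, keeping the structures of the saddle point and of the minima on both sides as B3LYP-D3(BJ)/def2-SVP gave them, the barrier in electronic energy above the minimum at the reactant end of the path in the gas phase is 93.4 kcal/mol at B3LYP-D3(BJ)/def2-SVP, 93.2 kcal/mol at B3LYP/def2-SVP and 91.9 kcal/mol at M06-2X/def2-TZVP.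

How does the reaction energy come out? At the geometry's own level the calculation finds a reaction energy in electronic energy between the minima at the two ends of the path at B3LYP-D3(BJ)/def2-SVP in the gas phase that comes to 60.1 kcal/mol. The second level has a reaction energy in electronic energy between the minima at the two ends of the path at B3LYP/def2-SVP//B3LYP-D3(BJ)/def2-SVP in the gas phase that comes to 59.5 kcal/mol. The third level yields a reaction energy in electronic energy between the minima at the two ends of the path at M06-2X/def2-TZVP//B3LYP-D3(BJ)/def2-SVP in the gas phase that comes to 55.4 kcal/mol.

Now the shifts of the barrier against the geometry's own level, in the same order. For the dispersion term, at B3LYP-D3(BJ)/def2-SVP, in electronic energy, the D3(BJ) dispersion term moves the barrier, counted from the minimum at the reactant end of the path, by 0.3 kcal/mol, which counts as about the same. For the third level, going from B3LYP-D3(BJ)/def2-SVP to M06-2X/def2-TZVP//B3LYP-D3(BJ)/def2-SVP, in electronic energy in the gas phase, lowers the barrier, counted from the minimum at the reactant end of the path, by 1.5 kcal/mol.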